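As drawn, the furan `C[c:4]1[cH:2]o[cH:1][c:6]1N` carries an amino group on C6 and a methyl group on the neighbouring ring carbon C4. Its partner in this pair, `N[c:6]1[cH:4][cH:2]o[cH:1]1`, keeps the amino group and has hydrogen on C4. In both, the two carbons flanking the ring oxygen are joined: C1-C2 forms, and the product, `CC1=C(N)C2OC12` for the methyl member, holds a four-membered carbon ring fused to a three-membered ring that contains the oxygen. The labelled reaction of the methyl member is `C[c:4]1[cH:2]o[cH:1][c:6]1N>>C[C:4]1=[C:6](N)[CH:1]2O[CH:2]21`. The varied group sits on C4, an atom bonded to C2 and to C6. C4 takes no part in the new bond, yet it is one end of the double bond drawn between C6 and C4 in the product.

The forecaster reasoned that a methyl group on an alkene carbon would stabilise that double bond. It thought that the transition state should already carry some of this double-bond character, and that the methyl group would help there beyond what it does for the reactant ring. The forecaster argued that methyl and amino groups are neighbours from the start and would come no closer along the way. The forecaster judged all of these effects to be slight, with the group one atom removed from the reacting centres, and it expected the methyl member to have the lower barrier by a slight margin.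

For the energies, the level is ωB97M-V/def2-TZVP//B3LYP-D3(BJ)/def2-SVP in the gas phase and the energies are given in electronic energy, unless something else is named; a barrier is counted from the minimum at the reactant end of the path. On the direction of the effect, the blind forecast that the methyl member would have the lower barrier does not hold: the barrier in electronic energy above the minimum at the reactant end of the path at ωB97M-V/def2-TZVP//B3LYP-D3(BJ)/def2-SVP in the gas phase for the methyl member, 95.1 kcal/mol, is higher than that for the hydrogen member, 93.8 kcal/mol. In the calculation, the barrier in electronic energy above the minimum at the reactant end of the path at ωB97M-V/def2-TZVP//B3LYP-D3(BJ)/def2-SVP in the gas phase of the methyl member lies 1.3 kcal/mol above that of the hydrogen member. The blind forecast of 1.0 kcal/mol for the gap by which the methyl member would lie below the other, both barriers taken in electronic energy above the minimum at the reactant end of the path at ωB97M-V/def2-TZVP//B3LYP-D3(BJ)/def2-SVP in the gas phase, came out 2.3 kcal/mol too large.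

The next question is what the two saddle points look like along C1-C2. Here bond orders are Wiberg bond orders in the IAO basis, at B3LYP-D3(BJ)/def2-SVP. According to the optimised structures, the two members are about the same in the C1-C2 distance and the share of its change in bond order that C1-C2 has made, all at the transition state. As for the place on the path, the transition state is central in both members. At the far end of the step, the reaction energy in electronic energy between the minima at the two ends of the path at ωB97M-V/def2-TZVP//B3LYP-D3(BJ)/def2-SVP in the gas phase for the hydrogen member, 57.3 kcal/mol, and that for the methyl member, 57.1 kcal/mol, are about the same.

Each barrier can be given a second time. The methyl member has a 96.6 kcal/mol barrier in electronic energy above the minimum at the reactant end of the path at B3LYP-D3(BJ)/def2-SVP in the gas phase for the methyl member. The hydrogen member has a 95.7 kcal/mol barrier in electronic energy above the minimum at the reactant end of the path at B3LYP-D3(BJ)/def2-SVP in the gas phase for the hydrogen member.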